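`C/[CH:2]=[CH:4]/[CH2:3][O:7]/[CH:5]=[CH:8]\C1CC1>>C[C@H:2]([CH:4]=[CH2:3])[C@H:8](C1CC1)[CH:5]=[O:7]`

`CC(C)C/[CH:8]=[CH:5]\[O:7][CH2:3]/[CH:4]=[CH:2]/C>>CC(C)C[C@@H:8]([C@H:2](C)[CH:4]=[CH2:3])[CH:5]=[O:7]`

Read from left to right, both reactions drawn here are of one class: each is a Claisen-type [3,3]-sigmatropic rearrangement of an allyl vinyl or allyl aryl ether, sulfide or amine.

One group separates the two reactants: the substituent on C8, a cyclopropyl ring in the cyclopropyl member and an isobutyl group in the isobutyl member. Each reactant is an open-chain ether whose oxygen, O7, joins two carbon fragments. On one side stands an allyl unit: the methylene carbon C3 is bonded to O7 and to C4, and C4 is double-bonded to C2, which carries a methyl group. On the other side stands a vinyl unit: C5 is bonded to O7 and double-bonded to C8. In both members the new carbon-carbon bond C8-C2 forms and O7-C3 breaks. C5-O7 rises to a double bond, C3-C4 rises to a double bond, C8-C5 drops to a single bond and C4-C2 drops to a single bond. The varied group sits directly on C8, an atom that gains a bond. The cyclopropyl ring is attached through one of its three ring carbons; the isobutyl group is attached through its methylene carbon, which is bonded to a carbon bearing two methyl groups. Each product is an open-chain aldehyde with C5 as its carbonyl carbon and O7 as its oxygen. C8 bears the varied group and is bonded to C5 and to C2, and C2 carries the methyl group and a terminal alkene made up of C4 and C3.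

For either member a barrier is the height above the reactant at its lowest located minimum; no structure is optimised anew for either level: the geometries are those of B3LYP-D3(BJ)/def2-SVP; the kind of energy and the medium stay the same throughout: electronic energy, in the gas phase; gaps of 1.0 kcal/mol or less are left uncalled. The members are compared by their boat transition states, and the chair ones are left out.

At B3LYP-D3(BJ)/def2-SVP the calculation gives 29.0 kcal/mol for the cyclopropyl member and 30.1 kcal/mol for the isobutyl member: the cyclopropyl member has the lower barrier, by 1.1 kcal/mol.

At ωB97M-V/def2-TZVP the barrier is 36.0 kcal/mol for the cyclopropyl member and 36.9 kcal/mol for the isobutyl member: 0.9 kcal/mol apart, and so too close to call.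

The change from B3LYP-D3(BJ)/def2-SVP to ωB97M-V/def2-TZVP moves the cyclopropyl member's barrier by +7.0 kcal/mol and the isobutyl member's by +6.8 kcal/mol; with its sign, as the isobutyl member's barrier less the cyclopropyl member's, the gap reads +1.1 kcal/mol and then +0.9 kcal/mol: a move of 0.2 kcal/mol.

Over 1,459 counted pairs, made of 1,490 reactions of this class, by size, the median move is 6.2 kcal/mol for a barrier and 0.5 kcal/mol for a gap, and eight gaps of ten move by 1.1 kcal/mol or less; the order that is called at B3LYP-D3(BJ)/def2-SVP, in 841 pairs, stands at ωB97M-V/def2-TZVP in 701, is turned round in 2 and is too close to call in 138; this pair is one of those counted.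

For a further pair of this class, the gap at B3LYP-D3(BJ)/def2-SVP carries over to ωB97M-V/def2-TZVP as it is, within 1.1 kcal/mol in eight cases of ten; against a gap's 0.5 kcal/mol, a barrier's own median move is 6.2 kcal/mol: twice as much or more; how true either level is lies outside these numbers.

For this pair the gap's move is 0.2 kcal/mol: within the 1.1 kcal/mol that covers eight cases of ten; the pair's order, called at B3LYP-D3(BJ)/def2-SVP, comes too close to call at ωB97M-V/def2-TZVP.

How often such an estimate holds was counted on some computed cases of the class; for further cases it may hold less often.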